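Which bonds change in this step, and what does it cost? Look at it first: `[Pd+:6]<-1([C@H:4](C(OC)=O)[CH2:5]c2nc3cc(c(Cl)cc3n2Cc2ccc(cc2)F)Cl)<-[P:2](c2ccccc2)(c2ccccc2)CC[P:3]1(c1ccccc1)c1ccccc1>>[PdH+:6]<-1<-2(<-[P:2](CC[P:3]1(c1ccccc1)c1ccccc1)(c1ccccc1)c1ccccc1)<-[CH:5](c1n(c3cc(Cl)c(cc3n1)Cl)Cc1ccc(cc1)F)=[CH:4]2C(=O)OC` By the drawing, Pd6-H5 forms, and C5-H5 breaks; C5 joins Pd6 as part of the bound alkene. The drawing shows a beta-hydride elimination at cationic palladium. Now read the metal in the starting form: C4 sits on Pd6 and carries a methyl ester, while C5 carries H5 and a dichlorinated benzimidazole ring whose nitrogen bears a fluorobenzyl group. In the starting complex Pd6 bears bis(diphenylphosphino)ethane. Though it is not drawn, at the start H5 and C5 are already held by Pd6, an agostic contact. The complex is a cation with one charge, taken without a counterion. The neural network potential OrbMol v2 provided energies and structures.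

A blind forecast came first, and it saw the kind of step, the drawing and a short note on the start, and no number. The forecaster took the start for a tight agostic complex with C5-H5 already stretched toward the cationic metal, and reasoned that much of the cost of bringing H5 to Pd6 had been paid, which left a short, shallow step. It judged that the rigid chelate offered no open site beyond the one H5 already held, which made the reaction a simple slide of H5 from carbon to metal within the square plane. It saw extra cost in H5 ending opposite P3, a strong donor, and in the strong, enolate-like Pd6-C4 bond beside the ester, which had to relax into a weaker side-on hold on an electron-poor alkene. It counted the benzimidazole ring on C5 as a little help to that alkene, and it set the ring nitrogen aside as not engaged. With the end uphill and near the saddle point in energy, it concluded that the reverse insertion was very easy and that the saddle point came late, with Pd6-H5 nearly formed and C5-H5 well stretched.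

Now take the calculated path, and set the forecast beside each value as you go. Follow H5 first. C5-H5 goes from 1.16 Å before the step to 1.72 Å in the transition structure. The forecast of 1.45 Å for C5-H5 in the transition structure was 0.27 Å too short. Pd6-H5 is 1.59 Å at the saddle and 1.57 Å after the step. On Pd6-H5 at the saddle the forecaster said 1.62 Å, which is 0.03 Å too long. Then turn to the carbons on the metal. Pd6-C5 passes from 2.34 Å before the step to 2.22 Å at the transition state. At the transition state Pd6-C4 measures 2.16 Å; it is 2.05 Å before the step and 2.24 Å after the step. At the saddle point C4-C5 measures 1.41 Å; it is 1.51 Å before the step and 1.37 Å after the step. The chelate arms answer too. Pd6-P2 is 2.33 Å before the step, 2.27 Å at the saddle and 2.24 Å after the step. Pd6-P3 moves from 2.24 Å through 2.32 Å at the saddle to 2.35 Å. At the transition state the angle P2-Pd6-H5 is 89°, after the step 78°. At the start C4 stands across Pd6 from P2, at the end the former H5 from P3, and no rearranged form was computed. The bound alkene ends with its two groups on opposite sides of the double bond.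

Turn now to the energies, and to how they were made. OrbMol v2 imitates ωB97M-V/def2-TZVPD, and a small network taught at that level on similar steps corrected its electronic energies. The electronic energies contain no zero-point energy, and a hydrogen moves in this step. Gas-phase electronic energy is meant, counted from the starting minimum. The path passes through a saddle point 8.9 kcal/mol above the start. A single initial conformer stands behind the barrier. On the barrier the forecaster named 6.0 kcal/mol, which is 2.9 kcal/mol too low. The end lies 7.0 kcal/mol above the start. For end minus start the forecast came to 4.0 kcal/mol, 3.0 kcal/mol too low. In one direction, forward or back, the barrier lies near the method's error.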